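In `CC(C)(C)[C:5]#[N+:3][CH-:6][C:8](C1CC1)=[O:1]>>CC(C)(C)[c:5]1[n:3][cH:6][c:8](C2CC2)[o:1]1` the one bond to make is C5-O1, and nothing is drawn as breaking outright. As drawn, from left to right, this step is a ring closure of a C-acyl nitrile ylide to an oxazole. Going over the drawing with a pencil, C8-O1 drops to a single bond and C6-C8 gains double-bond character. C5-N3 is a triple bond on the left of the arrow and a ring bond on the right. The starting material carries a formal plus on N3 and a formal minus on C6, and the product carries neither.

Now the neighbours. C5 bears a tert-butyl group, C8 bears a cyclopropyl group, and C6 bears one hydrogen. N3 stands between C5 and C6, and C6 is joined to C8, which bears O1. The oxazole in the product is a five-membered ring.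

A few plain questions come out of this drawing. How close are O1 and C5 at the top of the pass? How far has each of the changing bonds got at that point? Which end gives up electrons as the ring closes? How high is the pass, and where does the step end?

Start with the distance. The optimised saddle point has C5-O1 at 2.50 Å at the transition state, and the closed ring has C5-O1 at 1.37 Å at the product end of the path. The transition state is early.

Next, the bonds one by one. Bond orders are Wiberg bond orders in the IAO basis and charges are IAO charges, at B3LYP-D3(BJ)/def2-SVP. C5-O1 stands at 10% of its change in bond order at the transition state, with a bond order of 0.17 for C5-O1. The other three bonds in the calculation stand at a bond order of 1.21 for C6-C8, a bond order of 2.20 for C5-N3 and a bond order of 1.59 for C8-O1.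

For the electrons, compare each end of the new bond on its own. The carbon end shows C5 with a charge of 0.06 e at the reactant end of the path and C5 with a charge of 0.15 e at the transition state. The oxygen end shows O1 with a charge of -0.50 e at the reactant end of the path and O1 with a charge of -0.51 e at the transition state.

That leaves the energy, which is what a synthetic chemist wants to see. Unless the sentence names something else, read every energy as electronic energy at M06-2X/def2-TZVP on geometries from B3LYP-D3(BJ)/def2-SVP in the gas phase and every barrier as measured from the minimum at the reactant end of the path. Level after level on the same structures (the saddle point and the minima on both sides, from B3LYP-D3(BJ)/def2-SVP), the barrier in electronic energy above the minimum at the reactant end of the path in the gas phase reads 1.9 kcal/mol at B3LYP-D3(BJ)/def2-SVP, 2.0 kcal/mol at M06-2X/6-311+G(d,p), 1.8 kcal/mol at M06-2X/6-31G(d), 1.7 kcal/mol at ωB97X-D/def2-SVP and 2.1 kcal/mol at M06-2X/def2-TZVP.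

Does a surrounding continuum move that figure? At B3LYP-D3(BJ)/def2-SVP, in electronic energy, the SMD (solvation model based on density) continuum model of acetonitrile in place of the gas phase raises the barrier, counted from the minimum at the reactant end of the path, by 1.2 kcal/mol. At B3LYP-D3(BJ)/def2-SVP, in electronic energy, a conductor-like polarizable continuum model of toluene in place of the gas phase moves the barrier, counted from the minimum at the reactant end of the path, by 0.6 kcal/mol: the two values count as about the same.

Past the saddle point, the step ends with a reaction energy that comes to -43.4 kcal/mol in electronic energy between the minima at the two ends of the path at M06-2X/def2-TZVP//B3LYP-D3(BJ)/def2-SVP in the gas phase.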